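What did the forecaster have in hand, and what was withheld? It had the two drawn structures, `CC(N)[C:1](=[O:6])[CH:9](O)[OH:5]` and `CC(N)[C:1]1([OH:5])[O:6][CH:9]1O`, the list of bonds that change, and the method. It had no length, no energy and no bond order from any optimised geometry.

What can anyone read off the drawings? C1 is a ketone carbon, doubly bonded to O6 and joined to C9. C9 carries two hydroxyl groups, and one of them is O5. In the product O5 sits on C1, and C1, O6 and C9 make up a three-membered ring. So C1-O5 forms, C9-O6 forms, C9-O5 breaks, and C1-O6 drops to a single bond. The reacting atoms C1, O5, C9 and O6 form a ring of four atoms at the transition state.

How did the reasoning go from there? The forecaster pictured a hydroxyl shift across the carbon-carbon bond, coupled to a closure by the carbonyl oxygen. It reasoned that the old bond of the hydroxyl oxygen would have to stretch a great deal ahead of any return from the new one. The forecaster thought that the carbonyl oxygen could not reach its new partner until the ring was close to complete. The second hydroxyl group on C9 was expected to give the only relief worth counting. The forecaster assumed that nothing outside the molecule would pass a proton along, so it expected a very costly climb. It judged that the product would lie above the reactant, and it concluded that the saddle point should come past the midpoint. For the geometry it expected the breaking bond to be strongly stretched and the closing ring bond to be still somewhat long.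

Which question has to be settled before any other? Whether there is one saddle point with the right motion. The optimised structure has a single imaginary frequency of 397i cm-1, and the path runs in one stage.

How long is the breaking bond there? It starts with C9-O5 at 1.40 Å at the reactant end of the path, and the saddle point shows C9-O5 at 2.08 Å at the transition state. The forecast of 2.00 Å for C9-O5 is 0.08 Å shorter than the calculated value and counts as a hit.

What of the ring closure? The product has C9-O6 at 1.43 Å at the product end of the path, while the saddle point geometry has C9-O6 at 2.23 Å at the transition state. On this distance, the forecast of 1.90 Å for C9-O6 is 0.33 Å shorter than the calculated value.

And the migrating oxygen's new bond? In the calculation it appears as C1-O5 at 1.61 Å, against C1-O5 at 1.38 Å at the product end of the path.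

Lengths alone do not say how far a bond has changed, so bond orders are needed, and their kind must be named: the bond orders are of Wiberg's kind, in the IAO basis and the charges are IAO charges, at B3LYP-D3(BJ)/def2-SVP. The transition state has C1-O5 with a bond order of 0.60 at the transition state, C9-O6 with a bond order of 0.22 and C9-O5 with a bond order of 0.31. Expressed as progress, C1-O5 stands at 58% of its change in bond order, C9-O6 stands at 18% of its change in bond order, and C9-O5 stands at 70% of its change in bond order. As for the sequence, along the path C1-O5 changes before C9-O6, and along the path C9-O5 changes before C9-O6. Where does the carbonyl oxygen stand meanwhile? It carries a charge of -0.39 e on O6 at the reactant end of the path and a charge of -0.60 e on O6 at the transition state, with C1-O6 with a bond order of 1.36.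

Where on the path does the saddle point then sit? Over the set, the three forming and breaking bonds have made 49% of their change in bond order on average. The blind forecast that the transition state would be late does not hold: the saddle point is central.

What remains is the height, and an energy means nothing until its convention is fixed: energies are given in electronic energy at ωB97M-V/def2-TZVP//B3LYP-D3(BJ)/def2-SVP in the gas phase, unless something else is named, and a barrier is counted from the minimum at the reactant end of the path. Between the two ends, the calculation finds a reaction energy in electronic energy between the minima at the two ends of the path at ωB97M-V/def2-TZVP//B3LYP-D3(BJ)/def2-SVP in the gas phase that comes to 13.7 kcal/mol. The climb to the saddle point comes out as a barrier of 63.5 kcal/mol in electronic energy above the minimum at the reactant end of the path at ωB97M-V/def2-TZVP//B3LYP-D3(BJ)/def2-SVP in the gas phase. Set against that number, the blind forecast of 58.0 kcal/mol for the barrier in electronic energy above the minimum at the reactant end of the path at ωB97M-V/def2-TZVP//B3LYP-D3(BJ)/def2-SVP in the gas phase lies 5.5 kcal/mol under the calculated value.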